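How high is the barrier of this reaction, when every source seems to quote a different number for it?

In `CC(C)(C)[C:8]1=[CH:1]C[CH:2]=[CH:5]1.FC[CH:9]=[O:6]>>CC(C)(C)[C:8]1=[CH:5][C@@H:2]2C[C@H:1]1[C@@H:9](CF)[O:6]2`, two bonds have to be made, C1-C9 and C2-O6. Around them the drawing rearranges: C1-C8 and C5-C2 drop to single bonds, C9-O6 drops to a single bond, and C8-C5 rises to a double bond. The tert-butyl group stands on C8, a methylene carbon links C1 to C2, and the fluoromethyl group stands on C9. As drawn, from left to right, this step is a hetero-Diels-Alder reaction of a diene with a heterodienophile. The transition state of this step is exo, and in it the reacting atoms form a ring of six atoms.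

Here are the open questions. How high does that saddle point stand above the two separated molecules? How far does the answer move with the kind of energy, with the level of theory and with the surroundings? And where does the step end?

Every barrier needs a convention, and ours comes now: unless the sentence names something else, read every energy as electronic energy at ωB97M-V/def2-TZVP on geometries from B3LYP-D3(BJ)/def2-SVP in the gas phase and every barrier as measured from the separated molecules. On that convention the calculation gives a barrier of 16.3 kcal/mol at ωB97M-V/def2-TZVP//B3LYP-D3(BJ)/def2-SVP in the gas phase, in electronic energy, above the separated molecules. That is our starting number, and everything below stands beside it.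

Now go through the kinds of energy, one at a time, for this one saddle point. Zero-point energy is the vibrational energy that a molecule keeps even in its lowest vibrational state. Putting it in gives a barrier of 19.3 kcal/mol at ωB97M-V/def2-TZVP//B3LYP-D3(BJ)/def2-SVP in the gas phase, in electronic energy with zero-point energy, above the separated molecules. Enthalpy is next, with a barrier of 18.2 kcal/mol at ωB97M-V/def2-TZVP//B3LYP-D3(BJ)/def2-SVP in the gas phase, in enthalpy, above the separated molecules. Then comes free energy, and its harmonic form gives a barrier of 33.0 kcal/mol at ωB97M-V/def2-TZVP//B3LYP-D3(BJ)/def2-SVP in the gas phase, in free energy (harmonic, 1 atm), above the separated molecules. The low modes can be treated apart, and that treatment brings a barrier of 33.2 kcal/mol at ωB97M-V/def2-TZVP//B3LYP-D3(BJ)/def2-SVP in the gas phase, in free energy (low modes after Grimme, 1 atm), above the separated molecules. The standard state is the final setting to move. Harmonic free energy there gives a barrier of 31.1 kcal/mol at ωB97M-V/def2-TZVP//B3LYP-D3(BJ)/def2-SVP in the gas phase, in free energy (harmonic, 1 M), above the separated molecules. With the low-mode treatment, that standard state gives a barrier of 31.3 kcal/mol at ωB97M-V/def2-TZVP//B3LYP-D3(BJ)/def2-SVP in the gas phase, in free energy (low modes after Grimme, 1 M), above the separated molecules.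

Now keep the geometries and change only the level of theory. The barrier in electronic energy above the separated molecules in the gas phase, always with the saddle point and the minima on both sides as optimised at B3LYP-D3(BJ)/def2-SVP, comes to 11.7 kcal/mol at B3LYP-D3(BJ)/def2-SVP, 18.5 kcal/mol at B3LYP/6-31G(d), 18.2 kcal/mol at ωB97X-D/def2-TZVP and 16.3 kcal/mol at ωB97M-V/def2-TZVP. How far do two of those levels stand from the level of the geometries? With B3LYP-D3(BJ)/def2-SVP as the reference, B3LYP/6-31G(d)//B3LYP-D3(BJ)/def2-SVP gives a barrier, counted from the separated molecules, that is 6.8 kcal/mol higher, in electronic energy in the gas phase. Likewise, with B3LYP-D3(BJ)/def2-SVP as the reference, ωB97X-D/def2-TZVP//B3LYP-D3(BJ)/def2-SVP gives a barrier, counted from the separated molecules, that is 6.5 kcal/mol higher, in electronic energy in the gas phase.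

What about the surroundings, with a continuum around the molecules? For the first solvent, at B3LYP-D3(BJ)/def2-SVP, in electronic energy, a conductor-like polarizable continuum model of acetonitrile in place of the gas phase moves the barrier, counted from the separated molecules, by 0.1 kcal/mol: the two values count as about the same. Its second model comes next: at B3LYP-D3(BJ)/def2-SVP, in electronic energy, the SMD (solvation model based on density) continuum model of acetonitrile in place of the gas phase moves the barrier, counted from the separated molecules, by 0.9 kcal/mol: the two values count as about the same. For the other solvent, at B3LYP-D3(BJ)/def2-SVP, in electronic energy, a conductor-like polarizable continuum model of toluene in place of the gas phase moves the barrier, counted from the separated molecules, by 0.0 kcal/mol: the two values count as about the same. Its second model closes the series: at B3LYP-D3(BJ)/def2-SVP, in electronic energy, the SMD (solvation model based on density) continuum model of toluene in place of the gas phase raises the barrier, counted from the separated molecules, by 1.1 kcal/mol.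

Where does the step lead? The step shows a -5.7 kcal/mol reaction energy at B3LYP-D3(BJ)/def2-SVP in the gas phase, in electronic energy, between the minima at the two ends of the path. The step also shows a -10.6 kcal/mol reaction energy at ωB97M-V/def2-TZVP//B3LYP-D3(BJ)/def2-SVP in the gas phase, in electronic energy, between the minima at the two ends of the path.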